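Which bonds change in the step `CC(C)(C)C[C@:3]1([O:1]C)[N:7]=[N:5]1>>CC(C)(C)C[C:3][O:1]C.[N:7]#[N:5]`, and what barrier does the calculation give for it?

The bonds to be broken are C3-N7 and C3-N5, the two links between the carbon and the nitrogens of the ring; as drawn, no bond forms between atoms that were apart.

As drawn, from left to right, this step is a loss of dinitrogen from a diazirine to a carbene.

The reactant `C[O:1][C:3]1(CC(C)(C)C)[N:7]=[N:5]1` holds a three-membered ring of one carbon and two nitrogens. C3 is the ring carbon. N7 and N5 are the ring nitrogens, joined to each other by a double bond and bonded to nothing outside the ring. C3 carries no hydrogen: its four bonds go to N7, N5, O1 and a methylene carbon. O1 is the oxygen of a methoxy group, bonded to C3 on one side and to a methyl carbon on the other. The methylene carbon carries a tert-butyl group, a quaternary carbon with three methyl groups, so the chain on C3 is a neopentyl group. No atom in the drawing carries a formal charge.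

Of the three ring bonds, C3-N7 and C3-N5 both start at the same carbon and end on two nitrogens that are bonded to each other. One molecule gives two: `C[O:1][C:3]CC(C)(C)C` and `[N:7]#[N:5]`. The dinitrogen holds N7 and N5, joined by a triple bond and bonded to nothing else. In the carbene, C3 has only two neighbours left, O1 and the methylene carbon of the neopentyl chain.

Electronic energies in the gas phase, barriers from the reactant at its lowest located minimum; both levels on geometries from B3LYP-D3(BJ)/def2-SVP.

This step's barrier is 28.0 kcal/mol at B3LYP/def2-SVP and 27.7 kcal/mol at B3LYP-D3(BJ)/def2-SVP: it moves by -0.3 kcal/mol.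

Its class, 53 steps computed alike, has a median of -0.3 kcal/mol for that change, with eight of ten from -0.9 kcal/mol to +0.6 kcal/mol: this step lies inside that span.

Between B3LYP/def2-SVP and B3LYP-D3(BJ)/def2-SVP the class's median move is small, -0.3 kcal/mol: on a next step of this class computed alike it is the allowance that counts: 0.9 kcal/mol around the barrier at B3LYP/def2-SVP with the median added, as in eight of ten or more of these steps.

For this step the sum is 27.7 kcal/mol and the barrier at B3LYP-D3(BJ)/def2-SVP 27.7 kcal/mol: 0.0 kcal/mol apart, within the allowance; taken as it is, the barrier at B3LYP/def2-SVP misses that at B3LYP-D3(BJ)/def2-SVP by 0.3 kcal/mol; this step is itself among the 53 steps counted.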